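Note to self, start from the drawing. The 2-fluorophenyl reactant is `C/[CH:8]=[CH:7]/[CH2:5][O:9]/[CH:3]=[CH:2]/c1ccccc1F`. C2 carries the 2-fluorophenyl ring and is double-bonded to C3. O9 links C3 to C5, C5 is a methylene joined to C7, and the C7-C8 double bond ends in a methyl group on C8. The cyclopropyl reactant, `C/[CH:8]=[CH:7]/[CH2:5][O:9]/[CH:3]=[CH:2]/C1CC1`, has a cyclopropyl ring on C2 and the same chain everywhere else. The one change sits directly on C2, an atom that gains a bond.

The step as drawn for the 2-fluorophenyl member is `C/[CH:8]=[CH:7]/[CH2:5][O:9]/[CH:3]=[CH:2]/c1ccccc1F>>C[C@H:8]([CH:7]=[CH2:5])[C@@H:2](c1ccccc1F)[CH:3]=[O:9]`. C2-C8 forms and O9-C5 breaks. C3-O9 rises to a double bond and C5-C7 rises to a double bond, while C2-C3 drops to a single bond and C7-C8 drops to a single bond. At the transition state the reacting atoms form a ring of six atoms, in a boat shape, in both members.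

The forecaster reasoned that a group spreading out the partial unpaired or charge-separated character at C2 should lower the saddle. An aryl ring was expected to do this well by direct overlap of its pi system. A cyclopropyl ring should do it more weakly through its bent ring bonds. Conjugation of the aryl ring with the C2-C3 double bond should stabilize the reactant as well. The forecaster judged that the help at the saddle would exceed that ground-state effect. The forecaster expected the 2-fluorophenyl member to have the lower barrier, and it guessed a figure for the gap.

The level is ωB97M-V/def2-TZVP//B3LYP-D3(BJ)/def2-SVP in the gas phase, the energies are given in electronic energy and a barrier is counted from the reactant at its lowest located minimum, unless something else is named. The blind forecast that the 2-fluorophenyl member would have the lower barrier holds: the barrier in electronic energy above the reactant at its lowest located minimum at ωB97M-V/def2-TZVP//B3LYP-D3(BJ)/def2-SVP in the gas phase for the 2-fluorophenyl member, 34.2 kcal/mol, is lower than that for the cyclopropyl member, 35.6 kcal/mol. On the size of the gap, the blind forecast of 1.5 kcal/mol for the gap by which the 2-fluorophenyl member would lie below the other, both barriers taken in electronic energy above the reactant at its lowest located minimum at ωB97M-V/def2-TZVP//B3LYP-D3(BJ)/def2-SVP in the gas phase, came out 0.1 kcal/mol too large, which counts as a hit. Between the two members, the barrier in electronic energy above the reactant at its lowest located minimum at ωB97M-V/def2-TZVP//B3LYP-D3(BJ)/def2-SVP in the gas phase of the 2-fluorophenyl member lies 1.4 kcal/mol below that of the cyclopropyl member.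

Now the transition states. Charges are IAO charges and bond orders are Wiberg bond orders in the IAO basis, at B3LYP-D3(BJ)/def2-SVP. The transition state is central in both members. The group stands on C2. The bond to ask about next is C2-C8, then O9-C5. At the transition state of the 2-fluorophenyl member, C2-C8 is less advanced than O9-C5, and at the transition state of the cyclopropyl member, O9-C5 is further along than C2-C8. The two members are about the same in the share of its change in bond order that C2-C8 has made, the share of its change in bond order that O9-C5 has made, the charge on O9, the charge on C5 and the charge on C8, all at the transition state. Back on the atom that bears the group, the charge on C2 at the transition state of the 2-fluorophenyl member, -0.21 e, is more negative than that at the transition state of the cyclopropyl member, -0.18 e.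

At the product end of the step, the reaction energy in electronic energy between the reactant and the product, each at its lowest located minimum at ωB97M-V/def2-TZVP//B3LYP-D3(BJ)/def2-SVP in the gas phase for the 2-fluorophenyl member, -14.1 kcal/mol, is higher than that for the cyclopropyl member, -15.7 kcal/mol. A second pair of barriers goes in these notes: the barrier in electronic energy above the reactant at its lowest located minimum at B3LYP-D3(BJ)/def2-SVP in the gas phase for the 2-fluorophenyl member, 27.0 kcal/mol, is lower than that for the cyclopropyl member, 28.6 kcal/mol.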